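Bonds to make and break in `CC[N:9]=[N+:2]=[N-:1].COCC[C:8]#[CH:3]>>CC[n:9]1[n:2][n:1][c:8](CCOC)[cH:3]1`: N9-C3 and N1-C8 form, and nothing is drawn as breaking outright. N9 and N1 are the two ends of the three-nitrogen chain, with N2 between them, and C3 and C8 are the two carbons of the triple bond. The step drawn here, read from left to right, is a 1,3-dipolar cycloaddition of an azide to an alkyne. Partner A is `CC[N:9]=[N+:2]=[N-:1]`, which bears N1, N2 and N9, and partner B is `[CH:3]#[C:8]CCOC`, which bears C3 and C8. N9 carries the ethyl group, C8 carries the methoxyethyl chain, and C3 carries a hydrogen. The product ring has five atoms. N2-N1 and C3-C8 both stay in it as ring bonds.

Do the two new bonds close in one motion, or does one close while the other waits? How far along are they at the saddle point? Does either partner hand electrons to the other, and what does each pay to bend into shape?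

Start with the geometry. The optimised saddle point has lengths of 2.17 Å for N9-C3 and 2.21 Å for N1-C8 at the transition state. In the finished ring the same two bonds come to N9-C3 at 1.36 Å at the product end of the path and N1-C8 at 1.37 Å. How much bonding is there already at the saddle point? Bond orders are Wiberg bond orders in the IAO basis and charges are IAO charges, at B3LYP-D3(BJ)/def2-SVP. The two new bonds stand at a bond order of 0.29 for N9-C3 at the transition state and a bond order of 0.28 for N1-C8. The two old multiple bonds read a bond order of 2.12 for N2-N1 and a bond order of 2.54 for C3-C8. The two forming bonds have made 22% of their change in bond order on average, and the transition state is early.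

Does one bond run ahead? N9-C3 and N1-C8 are about equally far along at the transition state, and along the path N9-C3 and N1-C8 change together. The path runs in one stage. What motion carries the structure across the saddle? The structure has a single imaginary frequency of 423i cm-1. Of the stretching of the two forming bonds in the imaginary mode, N9-C3 makes up 43%.

Does charge pass between the partners? The structure holds a net charge of 0.01 e on partner A at the transition state and a net charge of -0.01 e on partner B at the transition state.

Now the energy. Unless something else is named, an energy here is an electronic energy at ωB97M-V/def2-TZVP on geometries from B3LYP-D3(BJ)/def2-SVP in the gas phase and a barrier is counted from the complex of the two partners. How high is the climb? The calculation gives a barrier of 23.3 kcal/mol in electronic energy above the complex of the two partners at ωB97M-V/def2-TZVP//B3LYP-D3(BJ)/def2-SVP in the gas phase. Which partner pays for the bending? The electronic distortion energy of partner B at B3LYP-D3(BJ)/def2-SVP in the gas phase, 9.3 kcal/mol, is smaller than that of partner A, 18.5 kcal/mol. The two distorted partners then meet with an electronic interaction energy of -11.8 kcal/mol between the two distorted partners at the transition state at B3LYP-D3(BJ)/def2-SVP in the gas phase. Where does the step end? The path closes with a reaction energy that comes to -71.5 kcal/mol in electronic energy between the minima at the two ends of the path at ωB97M-V/def2-TZVP//B3LYP-D3(BJ)/def2-SVP in the gas phase.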